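`[CH:7]#[N+:1][S-:6].C[C:3](C)=[CH:8]c1cccnc1>>C[C:3]1(C)[S:6][N:1]=[CH:7][C@@H:8]1c1cccnc1`

`[CH:7]#[N+:1][S-:6].C[C:3](C)=[CH:8]c1c(F)c(F)c(F)c(F)c1F>>C[C:3]1(C)[S:6][N:1]=[CH:7][C@@H:8]1c1c(F)c(F)c(F)c(F)c1F`

Each of the two reactions drawn here, read from left to right, is a 1,3-dipolar cycloaddition of a nitrile sulfide to an alkene.

Both reactions use the same nitrile sulfide and the same alkene core. In the nitrile sulfide, C7 carries one hydrogen and is triple-bonded to N1, and N1 is also bonded to S6; as drawn, N1 bears a plus charge and S6 a minus charge. The alkene core is the double bond C8-C3, with two methyl groups on C3 and one hydrogen on C8.

In both reactions C7-C8 forms, joining the nitrile carbon to C8, and S6-C3 forms, joining the sulfur to the carbon with the two methyl groups. No bond breaks outright. C8-C3 drops to a single bond, and C7-N1, triple in the nitrile sulfide, ends as a double bond.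

The one group that changes is the ring on C8. In the 3-pyridyl member it is a pyridine ring, with one ring carbon between the ring nitrogen and the carbon joined to C8. In the pentafluorophenyl member it is a benzene ring with a fluorine on each of the five remaining ring carbons. This group sits directly on C8, an atom that gains a bond.

Each product is a neutral five-membered ring of one sulfur, one nitrogen and three carbons. Going round the ring, the atoms run S6, N1, C7, C8, C3, with the two methyl groups on C3 and the changed group on C8, now a stereocentre.

No structure is optimised anew for the other kind of energy: geometries and harmonic frequencies are those of B3LYP-D3(BJ)/def2-SVP; the level B3LYP-D3(BJ)/def2-SVP and the gas phase hold for every barrier here; two barriers that lie 1.0 kcal/mol or less apart count as too close to call; a barrier means, for both members, the height above the separated molecules; for the free energies every molecule counts as an ideal gas at 1 atm and 298.15 K; from two separated molecules a barrier in free energy also counts the free motion that is lost when the two move as one at the saddle point, which the electronic energy leaves out.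

In electronic energy the barrier is 5.2 kcal/mol for the 3-pyridyl member and 6.0 kcal/mol for the pentafluorophenyl member: 0.8 kcal/mol apart, and so too close to call.

In free energy, the 3-pyridyl member has a barrier of 17.5 kcal/mol and the pentafluorophenyl member one of 18.6 kcal/mol: the two lie 1.1 kcal/mol apart, and the 3-pyridyl member has the lower barrier.

Between electronic energy and free energy the two barriers move by +12.3 kcal/mol (the 3-pyridyl member) and +12.6 kcal/mol (the pentafluorophenyl member): the gap (the pentafluorophenyl member's barrier less the 3-pyridyl member's) goes from +0.8 kcal/mol to +1.1 kcal/mol and so moves by 0.3 kcal/mol.

Over 522 counted pairs, made of 364 reactions of this class, a single barrier moves by a median of 13.0 kcal/mol, the gap of a pair by a median of 0.5 kcal/mol, signs left aside; eight of ten gaps keep within 1.0 kcal/mol; among the 284 pairs with a called gap in electronic energy the order is the same in free energy for 229, the other way round for 1 and too close to call for 54; this pair is among those counted.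

Where a further pair of the class comes in, the gap in electronic energy carries over to free energy as it is, within 1.0 kcal/mol in eight cases of ten; a barrier by itself moves by 13.0 kcal/mol in the median, at least twice as far as a gap (0.5 kcal/mol); the 1.0 kcal/mol comes from the spread of the gaps' moves and holds nothing of the error of the harmonic treatment.

For this pair the gap's move is 0.3 kcal/mol: within the 1.0 kcal/mol of eight in ten; and an order that cannot be called in electronic energy is called in free energy: the lower barrier is the 3-pyridyl member's.

How often such an estimate holds was counted on some computed cases of the class; for further cases it may hold less often.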